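Start with what sits on the reacting atoms of the two partners. The dipole is `COC(=O)[N-:6][N+:1](C)=[CH2:4]`. Its carbon end, C4, is a bare methylene on N1, and N1 also carries a methyl group and the positive formal charge. Its other end, N6, carries the negative formal charge and the ester group. The alkyne is `COC[C:9]#[CH:5]`. Its terminal carbon, C5, carries a hydrogen, and C9 carries the methoxymethyl group.

A chemist who wants the ring from these two has one practical question: which alkyne carbon ends up on which end of the dipole? Two bonds form in either case. On the substituted carbon at nitrogen path, C4-C5 forms and N6-C9 forms, and the product is `COC[C:9]1=[CH:5][CH2:4][N:1](C)[N:6]1C(=O)OC`. There the carbon with the methoxymethyl group is bonded to the nitrogen with the ester group. On the substituted carbon at carbon path, C4-C9 forms and N6-C5 forms, and the product is `COC[C:9]1=[CH:5][N:6](C(=O)OC)[N:1](C)[CH2:4]1`. There the carbon with the methoxymethyl group is bonded to the methylene carbon. Both products are five-membered rings with two adjacent nitrogens. On both paths C4-N1 drops to a single bond and C5-C9 drops from a triple to a double bond.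

From the structures alone, one could try to call the direction. The forecaster reasoned that the ester group would pull the negative charge of N6 into its carbonyl. It mistakenly reasoned that the nucleophilic character of the dipole would then be pushed onto the open methylene end C4, whereas the nucleophilic end of this azomethine imine is the terminal nitrogen, N6. The forecaster judged that C5 would be the most accessible site on the alkyne and that the substituent would make C9 the congested end. From those premises it argued that the main early interaction should be C4 attacking C5. On the same reasoning, the forecaster thought that the other pairing would be mismatched, with the methylene going onto C9 and a weakened N6 having to engage C5. The forecaster expected that the substituted carbon at nitrogen path would have the lower barrier.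

Unless the sentence names something else, read every energy as electronic energy at ωB97M-V/def2-TZVP on geometries from B3LYP-D3(BJ)/def2-SVP in the gas phase and every barrier as measured from the separated molecules.

The blind forecast that the substituted carbon at nitrogen path would have the lower barrier does not hold: the barrier in electronic energy above the separated molecules at ωB97M-V/def2-TZVP//B3LYP-D3(BJ)/def2-SVP in the gas phase on the substituted carbon at nitrogen path, 4.7 kcal/mol, and that on the substituted carbon at carbon path, 4.9 kcal/mol, are about the same.

Now to the transition states themselves. By bond order is meant the Wiberg bond order in the IAO basis, at B3LYP-D3(BJ)/def2-SVP.

Take the pairing of the methylene end with the terminal alkyne carbon. Here C4-C5 has made 31% of its change in bond order at the transition state of the substituted carbon at nitrogen path, and N6-C9 has made 20% of its change in bond order. On average the two forming bonds stand at 25% of their change in bond order.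

Then take the opposite pairing, with the methylene end on the alkyne carbon that carries the methoxymethyl group. Here C4-C9 has made 26% of its change in bond order at the transition state of the substituted carbon at carbon path, and N6-C5 has made 23% of its change in bond order. On average the two forming bonds stand at 25% of their change in bond order.

What does that leave for someone choosing between the two regioisomers? In the calculation, the barrier in electronic energy above the separated molecules at ωB97M-V/def2-TZVP//B3LYP-D3(BJ)/def2-SVP in the gas phase of the substituted carbon at carbon path and that of the substituted carbon at nitrogen path lie 0.2 kcal/mol apart, which counts as about the same. The substituted carbon at nitrogen path and the substituted carbon at carbon path lie too close to name a winner.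

How do the two saddle points compare overall? The mean share of their change in bond order that the two forming bonds have made at the transition state of the substituted carbon at nitrogen path, 25%, and that at the transition state of the substituted carbon at carbon path, 25%, are about the same, and the transition state is early in both paths.

And how evenly do the two new bonds grow within each one? The synchronicity at the transition state of the substituted carbon at nitrogen path, 0.78, is smaller than that at the transition state of the substituted carbon at carbon path, 0.94. Bond by bond, at the transition state of the substituted carbon at carbon path, C4-C9 and N6-C5 are about equally far along.

What about the far end of each path, the finished rings? The reaction energy in electronic energy between the separate, relaxed molecules of the two sides at ωB97M-V/def2-TZVP//B3LYP-D3(BJ)/def2-SVP in the gas phase on the substituted carbon at nitrogen path, -68.4 kcal/mol, and that on the substituted carbon at carbon path, -69.0 kcal/mol, are about the same.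

A second pair of barrier values stands beside the first: the barrier in electronic energy above the separated molecules at B3LYP-D3(BJ)/def2-SVP in the gas phase on the substituted carbon at nitrogen path, -0.5 kcal/mol, and that on the substituted carbon at carbon path, -0.6 kcal/mol, are about the same.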